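In `O=[c:5]1[o:2][c:4](-c2ccc(-c3ccc(Cl)cc3)s2)[n:9][s:6]1>>O=[C:5]=[O:2].Clc1ccc(-c2ccc([C:4]#[N+:9][S-:6])s2)cc1`, a thiophene ring stands on C4 of the reactant and an exocyclic carbonyl oxygen stands on C5. The thiophene is bound to C4 through a carbon next to its sulfur, and the other carbon next to that sulfur bears a phenyl ring with chlorine in the para position. As drawn, from left to right, this step is a loss of carbon dioxide from a 1,3,4-oxathiazol-2-one to a nitrile sulfide.

The reactant is a five-membered heterocycle, and its ring runs from C5 to O2, C4, N9 and S6, then back to C5. Drawn with localised bonds, this ring has a double bond between C4 and N9 and single bonds everywhere else. C5 therefore lies between O2 and S6, and C4 lies between O2 and N9. The reactant carries no formal charges. Two ring bonds break, C4-O2 and S6-C5. These two bonds share no atom, so the ring opens into two fragments: one holds C5, O2 and the carbonyl oxygen, and the other holds C4, N9 and S6 with the whole aryl substituent. The nitrogen-sulfur bond, the bond from C4 to the thiophene ring and the link between the thiophene and phenyl rings stand unchanged on both sides of the drawn reaction. In `O=[C:5]=[O:2]`, C5-O2 has risen to a double bond, and C5 bears two doubly bound oxygens. In `[S-:6][N+:9]#[C:4]c1ccc(-c2ccc(Cl)cc2)s1`, C4 and N9 are joined by a triple bond, N9 carries a formal positive charge, and S6 is a terminal atom with a formal negative charge.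

Geometries from B3LYP-D3(BJ)/def2-SVP; on them electronic energies in the gas phase, barriers from the reactant at its lowest located minimum. -0.2 kcal/mol: by so much this step's barrier moves from B3LYP/def2-SVP, 34.1 kcal/mol, to B3LYP-D3(BJ)/def2-SVP, 33.9 kcal/mol. That move has a median of -0.2 kcal/mol in its class (170 steps computed alike) and runs from -0.4 kcal/mol to -0.1 kcal/mol in eight of ten: this step lies inside that span. Between B3LYP/def2-SVP and B3LYP-D3(BJ)/def2-SVP the class's median move is small, -0.2 kcal/mol: on a next step of this class computed alike it is the allowance that counts: 0.2 kcal/mol around the barrier at B3LYP/def2-SVP with the median added, as in eight of ten or more of these steps. For this step the sum is 33.9 kcal/mol and the barrier at B3LYP-D3(BJ)/def2-SVP 33.9 kcal/mol: 0.0 kcal/mol apart, within the allowance; with nothing added the two barriers lie 0.2 kcal/mol apart; this step is one of the 170 steps counted. On the same geometries the more reliable ωB97M-V/def2-TZVP gives this step a barrier of 42.2 kcal/mol.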